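Groups at the reacting atoms come straight off the drawing, which I copy down whole for reference: `COC(=O)[CH:2]=[N+:7]=[N-:4].COC[C:8](C)=[S:5]>>COC[C@@:8]1(C)[N:4]=[N:7][C@@H:2](C(=O)OC)[S:5]1`. In the diazo compound, `COC(=O)[CH:2]=[N+:7]=[N-:4]`, C2 carries one hydrogen and a methyl ester group, with the carbonyl carbon of the ester bonded directly to C2. C2 is doubly bonded to N7, N7 bears the formal plus charge, and N4 at the end of the chain bears the formal minus charge and no substituent. In the thiocarbonyl compound, `COC[C:8](C)=[S:5]`, C8 is doubly bonded to S5 and carries two carbon groups: a methyl group and a methoxymethyl group. The ether oxygen of that group stands one carbon away from C8, and S5 has no substituent of its own.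

The step drawn here, read from left to right, is a 1,3-dipolar cycloaddition of a diazo compound to a thiocarbonyl group.

Now the account of the bonds. Two bonds form, and each joins one end of the diazo chain to one atom of the thiocarbonyl group. C2-S5 forms between the carbon with the ester group and the sulfur. N4-C8 forms between the terminal nitrogen and the carbon with the methyl and methoxymethyl groups. C2-N7 drops to a single bond, and S5-C8 drops to a single bond. As drawn, N7-N4 is a double bond in the diazo compound and in the product alike. No atom leaves: the product holds every atom of both reactants, and its drawing has no formal charges.

That product is `COC[C@@:8]1(C)[N:4]=[N:7][C@@H:2](C(=O)OC)[S:5]1`, a five-membered ring that runs C8, N4, N7, C2, S5 and closes back on C8. C2 keeps its hydrogen and its ester group, C8 keeps its methyl and methoxymethyl groups, and each of these two ring carbons is drawn with a defined configuration.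

At the saddle point between the two ends, the reacting atoms form a ring of five atoms, and the carbonyl group of the ester is s-cis to the reacting C2-N7 bond. Two questions remain for this step: how far have C2-S5 and N4-C8 come at that point, and where does this step stand among others of its class?

Counted from the complex of the two partners, the energies are electronic, at B3LYP-D3(BJ)/def2-SVP in the gas phase; how far a bond has come is measured by the share made of its change in Wiberg bond order from end to end of the path. This step's barrier is 14.4 kcal/mol and its reaction energy -14.2 kcal/mol. The saddle point in numbers: C2-S5 2.45 Å (bond order 0.33) and N4-C8 2.16 Å (bond order 0.34). At the saddle point the two forming bonds have come 34% of their way on the mean; its class, 49 steps computed alike, has a median of 31%, with eight of ten from 27% to 37%: this step lies inside that span. Halved at the median of their reaction energies, -23.1 kcal/mol, these steps show a median of 28% at the saddle points of the more downhill half and of 36% in the other half: in this class the bonds have come less far at the saddle points of the more downhill steps; this step is of the less downhill half. Three classes, computed alike and ordered by their median reaction energies, each with that median and, behind it, the median of how far the bonds have come at its saddle points: 143 steps of the kind a reduction of a carbonyl group by a borane (hydride from boron to carbon): -41.0 kcal/mol, 31%; this step's own class, 49 steps: -23.1 kcal/mol, 31%; 60 steps of the kind a four-centre elimination of a hydrogen halide: +14.1 kcal/mol, 50%. Eight of ten or more of the steps of this step's class keep within 6 points of its median; allow for as much on a next step of the class; less far the more downhill that next step is.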